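`FC(F)(F)[C:6]#[N+:8][S-:5].C/[N:9]=[CH:2]/CCC#N`

One group is all that separates these two reactions, and that is where you begin. The trifluoromethyl member carries a trifluoromethyl group on C6, and the hydrogen member carries a hydrogen at that position. Here is the trifluoromethyl member as drawn: `FC(F)(F)[C:6]#[N+:8][S-:5].C/[N:9]=[CH:2]/CCC#N>>C[N:9]1[C:6](C(F)(F)F)=[N:8][S:5][C@@H:2]1CCC#N`. The hydrogen member starts from `C#[N+][S-]` and meets the same partner, `C/N=C/CCC#N`.

Now read the reacting atoms off the drawing. You have a chain of three atoms, C6, N8 and S5, and the partner offers N9 and C2, joined by a double bond. C6-N9 forms at one end of the chain, S5-C2 forms at the other, and the product, `C[N:9]1[C:6](C(F)(F)F)=[N:8][S:5][C@@H:2]1CCC#N`, holds both new bonds in one ring. Where does the varied group sit, then? Right on C6, an atom that gains a new bond.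

So what do you want to know? What does the group do to the barrier? Does its effect stay at C6-N9, or does it reach S5-C2 as well?

Take the energy now. Energies are given in electronic energy at ωB97M-V/def2-TZVP//B3LYP-D3(BJ)/def2-SVP in the gas phase and a barrier is counted from the separated molecules, unless something else is named. In the calculation, going from the hydrogen member to the trifluoromethyl member lowers the barrier in electronic energy above the separated molecules at ωB97M-V/def2-TZVP//B3LYP-D3(BJ)/def2-SVP in the gas phase by 5.1 kcal/mol, from 4.5 kcal/mol to -0.6 kcal/mol.

Next, look at each transition state in turn, and judge the two for yourself. The charges are IAO charges and the bond orders are of Wiberg's kind, in the IAO basis, at B3LYP-D3(BJ)/def2-SVP. Start with the bond at the carbon that carries the group. How long is C6-N9 in each member? In the optimised structures, C6-N9 at the transition state of the hydrogen member, 2.11 Å, is longer than that bond at the transition state of the trifluoromethyl member, 2.04 Å. What charge sits at the two ends of that bond? The charge on C6 at the transition state of the trifluoromethyl member, 0.06 e, is more positive than that at the transition state of the hydrogen member, -0.01 e, and the charge on N9 at the transition state of the hydrogen member, -0.24 e, is more negative than that at the transition state of the trifluoromethyl member, -0.20 e.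

Now turn to the other new bond. How long is S5-C2? Computed, S5-C2 at the transition state of the hydrogen member, 2.91 Å, is shorter than that bond at the transition state of the trifluoromethyl member, 3.19 Å. And the two atoms of that bond? Here the two members are about the same in the charge on S5 and the charge on C2, all at the transition state. Which of the two new bonds has come further in the trifluoromethyl member? C6-N9 is further along than S5-C2 at the transition state of the trifluoromethyl member. Where on the path do the two saddle points stand? The transition state is early in both members. Where does the step end? The calculation has it that the reaction energy in electronic energy between the separate, relaxed molecules of the two sides at ωB97M-V/def2-TZVP//B3LYP-D3(BJ)/def2-SVP in the gas phase for the hydrogen member, -51.1 kcal/mol, is higher than that for the trifluoromethyl member, -56.2 kcal/mol.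

Does the S5-C2 distance go along with the barrier here?

In this pair the lower barrier in electronic energy above the separated molecules at ωB97M-V/def2-TZVP//B3LYP-D3(BJ)/def2-SVP in the gas phase goes with the longer S5-C2 distance at the transition state.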